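A: Start from what is drawn. The reactant is `[H]/N=C(\N)C(=O)CO`, with labels `[H]/[N:7]=[C:9](\N)[C:2](=O)[CH2:1]O`. C2 is a ketone carbon. On one side it carries C1, a methylene that bears a hydroxyl group. On the other side it is joined to C9, which bears an amino group and a double bond to N7, an imine nitrogen with one hydrogen.

B: And the product?

A: It is `N[C:9]1([CH2:1]O)[NH:7][C:2]1=O`, a ring of three atoms made of C9, N7 and C2, with the carbonyl oxygen still on C2. C9 now carries the amino group and the hydroxymethyl group.

B: So which bonds must change?

A: C2-N7 forms and closes the ring. C1-C2 breaks, and C1-C9 forms, so the hydroxymethyl group moves from one carbon to its neighbour. C9-N7 drops to a single bond. The reacting atoms C1, C2, C9 and N7 make a ring of four atoms at the transition state.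

B: What would one expect from the structures alone?

A: The forecaster reasoned that the lone pair on N7 would attack the carbonyl carbon at the outset. It reasoned that the shift of C1 would be triggered by that closure. The loss of C1-C2 and the making of C1-C9 were expected to go hand in hand. The forecaster pictured a single saddle point with two stages, ring closure and then migration. It judged that the small carbonyl-bearing ring should make the step costly in energy, so the transition state should be late. The forecaster thought that closing a small ring while cutting a carbon-carbon bond without a catalyst would demand a large barrier.

B: Then walk the path. Conventions, please.

A: On energies, what follows is electronic energy at B3LYP-D3(BJ)/def2-SVP in the gas phase wherever nothing else is named, with each barrier counted from the minimum at the reactant end of the path. For the electronic quantities, charges are IAO charges and bond orders are Wiberg bond orders in the IAO basis.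

B: Where do the three bonds stand in the middle of the stretch?

A: Look at the migrating carbon between its two partners and at the closing ring: 50% into the stretch of the path in which the bonds change, the electronic energy at B3LYP-D3(BJ)/def2-SVP in the gas phase stands at 86.9 kcal/mol above the minimum at the reactant end of the path; C1-C9 is 2.23 Å long (bond order 0.16), C2-N7 is 1.59 Å long (0.69), C1-C2 is 1.87 Å long (0.54).

B: How high is the top?

A: The path's summit amounts to a 90.4 kcal/mol barrier in electronic energy above the minimum at the reactant end of the path at B3LYP-D3(BJ)/def2-SVP in the gas phase. A second level on the same geometry yields a 92.5 kcal/mol barrier in electronic energy above the minimum at the reactant end of the path at ωB97M-V/def2-TZVP//B3LYP-D3(BJ)/def2-SVP in the gas phase.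

B: Against the estimate?

A: On the height, the blind forecast of 60.0 kcal/mol for the barrier in electronic energy above the minimum at the reactant end of the path at B3LYP-D3(BJ)/def2-SVP in the gas phase was 30.4 kcal/mol too low.

B: Where on the stretch is the saddle point?

A: The transition state comes at 59% of the stretch of the path in which the bonds change. As to its position, the blind forecast that the transition state would be late does not hold: judged by how far the bond changes have come, the transition state is central.

B: Now the product end. What is there to look at?

A: Whether C1 has arrived at C9 and what has become of the ring bond: 97% into the stretch of the path in which the bonds change, the electronic energy at B3LYP-D3(BJ)/def2-SVP in the gas phase stands at 54.7 kcal/mol above the minimum at the reactant end of the path; C1-C9 is 1.71 Å long (bond order 0.84), C2-N7 is 1.38 Å long (1.13), C1-C2 is 2.29 Å long (0.02).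

B: Does the sequence of ring closure and arrival of the migrating group come out of the calculation?

A: For that pair it does: along the path C1-C9 lags behind C2-N7.

B: And the pair that belongs to the migration itself?

A: The blind forecast that the two bonds would change together along the path is one that the numbers lean against: they put the breaking of C1-C2 ahead of the making of C1-C9, though not by enough on every measure for a firm call.

B: Which leaves the shape of the whole path.

A: Concerning the stages, the forecast that the path would run in two stages does not hold: the path runs in one stage.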